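Let us begin with what sits on the reacting atoms, and you can read that straight off the drawing: `COC(=O)Oc1ccc(-[n:9]2[n:1][n:6][c:5](C)[n:7]2)cc1>>COC(=O)Oc1ccc([N-:9][N+:7]#[C:5]C)cc1.[N:1]#[N:6]`. The step drawn here, read from left to right, is a loss of dinitrogen from a 2-substituted tetrazole to a nitrile imine.

What does the reactant hold? You have a five-membered ring of four nitrogens and one carbon, running N9, N1, N6, C5, N7 and back to N9. Which groups stand on that ring? C5 carries a methyl group. N9 carries a benzene ring, and para to N9 that benzene ring bears a methyl carbonate group, joined through its oxygen. N1, N6 and N7 carry no substituent at all.

Which bonds must break? Two of them: C5-N6 and N9-N1. What do N1 and N6 become? They leave the ring as a pair and form dinitrogen, and N1-N6 is drawn there as a triple bond. What remains of the ring? An open chain that runs from the benzene ring through N9 and N7 to C5. In that chain C5-N7 is drawn as a triple bond. N9 has a formal negative charge and N7 a formal positive charge, and the two cancel, leaving this product neutral overall, as the reactant and dinitrogen are.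

The geometries are those optimised in the gas phase, and a solvent model enters by single-point energies on them; barriers are heights above the reactant at its lowest located minimum; all barriers rest on electronic energies from B3LYP-D3(BJ)/def2-SVP. This step's barrier stands at 39.1 kcal/mol in the gas phase and at 39.8 kcal/mol in a conductor-like polarizable continuum model of acetonitrile, a shift of +0.7 kcal/mol with the change of medium. Taking the 274 counted steps of the class together, the same change of medium shifts the barrier by +3.0 kcal/mol in the median, and by +1.0 kcal/mol to +3.6 kcal/mol in eight of ten; this step is one of the counted; it lies below that span. Where a further step of this class comes in, to get the barrier in the conductor-like model of acetonitrile, add 3.0 kcal/mol to the one in the gas phase; the margin that goes with the estimate is 2.0 kcal/mol, the farthest that the span runs from its median; that margin is on the change of medium alone; the margin of this class is larger than half of its median shift (2.0 kcal/mol against 3.0 kcal/mol): in eight of ten counted steps the barrier shifts the same way, by +1.0 kcal/mol at one end and +3.6 kcal/mol at the other. This step's barrier by the rule is 39.1 kcal/mol plus 3.0 kcal/mol, which is 42.1 kcal/mol; the calculation in the conductor-like model of acetonitrile gives 39.8 kcal/mol; the two lie 2.3 kcal/mol apart, outside the margin; the barrier in the gas phase, left as it is, lies 0.7 kcal/mol from the value computed in the conductor-like model of acetonitrile: nearer than the rule's estimate.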